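Let us look at what sits on the reacting atoms, and take it slowly. The acetoxy reaction, with labels on its atoms, is `CC(=O)O/[CH:4]=[CH:5]/[CH:9]=[CH2:7].c1cc(C[CH:2]=[O:3])co1>>CC(=O)O[C@@H:4]1[CH:5]=[CH:9][CH2:7][O:3][C@H:2]1Cc1ccoc1`. The hydrogen member has the plain diene `[CH2:4]=[CH:5][CH:9]=[CH2:7]` in place of `[CH2:7]=[CH:9]/[CH:5]=[CH:4]/OC(C)=O`, and the aldehyde `[O:3]=[CH:2]Cc1ccoc1` is common to both. On the aldehyde, C2 and O3 make up the carbonyl group, and C2 is joined through a methylene to the furan ring. The ends of the diene are C4 and C7. The one change sits on C4, an atom that gains a bond: it carries an acetoxy group in one member and a hydrogen in the other. The bonds C4-C2 and C7-O3 form. The product holds a six-membered ring with one oxygen in it. Along the way C2-O3, C4-C5 and C7-C9 drop to single bonds, and C5-C9 rises to a double bond.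

From these structures the forecaster reasoned that an oxygen on C4 would make C7 the nucleophilic end of the diene. It reasoned that C4 would be the less nucleophilic end, and that its bond to the electrophilic carbon C2 would be mismatched. The forecaster judged the acetoxy group too weak a donor to make up for this. The forecaster expected the hydrogen member to have the lower barrier, and it guessed a size for the gap between the two.

Unless the sentence names something else, read every energy as electronic energy at ωB97M-V/def2-TZVP on geometries from B3LYP-D3(BJ)/def2-SVP in the gas phase and every barrier as measured from the separated molecules. The blind forecast that the hydrogen member would have the lower barrier does not hold: the barrier in electronic energy above the separated molecules at ωB97M-V/def2-TZVP//B3LYP-D3(BJ)/def2-SVP in the gas phase for the acetoxy member, 23.9 kcal/mol, is lower than that for the hydrogen member, 25.4 kcal/mol. On the size of the gap, the blind forecast of 2.5 kcal/mol for the gap by which the hydrogen member would lie below the other, both barriers taken in electronic energy above the separated molecules at ωB97M-V/def2-TZVP//B3LYP-D3(BJ)/def2-SVP in the gas phase, came out 4.0 kcal/mol too large. Read from one member to the other, the barrier in electronic energy above the separated molecules at ωB97M-V/def2-TZVP//B3LYP-D3(BJ)/def2-SVP in the gas phase of the acetoxy member lies 1.5 kcal/mol below that of the hydrogen member.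

Now we go to the transition states, one member beside the other. The group stands on C4, and our eye goes to the bond that C4 makes. C4-C2 at the transition state of the acetoxy member, 2.09 Å, is longer than that bond at the transition state of the hydrogen member, 2.04 Å. At the other end of the diene we ask about C7-O3. C7-O3 at the transition state of the acetoxy member, 1.98 Å, is shorter than that bond at the transition state of the hydrogen member, 2.05 Å.

We need a scale for bond change. By bond order is meant the Wiberg bond order in the IAO basis, at B3LYP-D3(BJ)/def2-SVP. With that on the board, how far have the forming bonds come? The mean share of their change in bond order that the two forming bonds have made at the transition state of the hydrogen member, 42%, and that at the transition state of the acetoxy member, 42%, are about the same. And how evenly do they change? The synchronicity at the transition state of the hydrogen member, 0.86, is smaller than that at the transition state of the acetoxy member, 0.95. As for where each saddle point lies on its path, the transition state is central in both members.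

Next we look at the end of the step. The reaction energy in electronic energy between the separate, relaxed molecules of the two sides at ωB97M-V/def2-TZVP//B3LYP-D3(BJ)/def2-SVP in the gas phase for the hydrogen member, -27.7 kcal/mol, and that for the acetoxy member, -28.7 kcal/mol, are about the same. The board also takes a second pair of barriers: the barrier in electronic energy above the separated molecules at B3LYP-D3(BJ)/def2-SVP in the gas phase for the acetoxy member, 17.7 kcal/mol, is lower than that for the hydrogen member, 20.1 kcal/mol.

Does the C7-O3 distance at the transition state go along with the barrier in this pair?

In this pair the lower barrier in electronic energy above the separated molecules at ωB97M-V/def2-TZVP//B3LYP-D3(BJ)/def2-SVP in the gas phase goes with the shorter C7-O3 distance at the transition state.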